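`c1ccc([N-:6][N+:5]#[CH:8])cc1.C[C:3]#[CH:4]>>C[c:3]1[n:6](-c2ccccc2)[n:5][cH:8][cH:4]1`

`c1ccc([N-:6][N+:5]#[CH:8])cc1.c1csc([C:3]#[CH:4])c1>>c1ccc(-[n:6]2[n:5][cH:8][cH:4][c:3]2-c2cccs2)cc1`

The two reactions drawn here belong to one class: read from left to right, each is a 1,3-dipolar cycloaddition of a nitrile imine to an alkyne.

What stays the same in both reactions is the nitrile imine, a chain of three heavy atoms: N6, which carries a phenyl ring and the formal minus charge, then N5 with the formal plus charge, then C8, triply bonded to N5 and carrying one hydrogen. The alkyne end is the same too: C4 is a terminal carbon with one hydrogen, triply bonded to C3. Two new bonds form in each reaction, C8-C4 and N6-C3. No bond is drawn as breaking: C8-N5 and C4-C3 stay in place as ring bonds of the product, and the formal charges are gone. The new ring has five atoms: N6, N5, C8, C4 and C3.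

The methyl member has a methyl group on C3, and its alkyne is propyne. The 2-thienyl member has a 2-thienyl group there, a ring of five atoms with one sulfur, joined to C3 through the carbon next to sulfur. That is the one change. The group sits directly on C3, an atom that gains a bond, and C4 is its neighbour. The products are pyrazoles: in each, the phenyl ring stays on N6, the varied group stays on C3, next to N6, and C4 and C8 each keep their hydrogen.

No structure is optimised anew for either level: the geometries are those of B3LYP-D3(BJ)/def2-SVP; for either member a barrier is the height above the separated molecules; all barriers here are electronic energies in the gas phase; no lower barrier is named where the two lie within 1.0 kcal/mol.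

The methyl member's barrier stands at 9.9 kcal/mol and the 2-thienyl member's at 7.2 kcal/mol at M06-2X/def2-TZVP; the gap is 2.7 kcal/mol, and the lower barrier is the 2-thienyl member's.

At ωB97M-V/def2-TZVP the calculation gives 8.7 kcal/mol for the methyl member and 6.1 kcal/mol for the 2-thienyl member; between the two lies a gap of 2.6 kcal/mol, the 2-thienyl member being the lower.

Going from M06-2X/def2-TZVP to ωB97M-V/def2-TZVP, the barrier of the methyl member moves by -1.2 kcal/mol, that of the 2-thienyl member by -1.1 kcal/mol; the gap, the 2-thienyl member's barrier less the methyl member's, goes from -2.7 kcal/mol to -2.6 kcal/mol: a move of 0.1 kcal/mol.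

Over 209 counted pairs, made of 212 reactions of this class, by size, the median move is 1.5 kcal/mol for a barrier and 0.2 kcal/mol for a gap, and eight gaps of ten move by 0.4 kcal/mol or less; where the gap is called at M06-2X/def2-TZVP, in 122 pairs, the order holds at ωB97M-V/def2-TZVP in 111, turns in none and is too close to call in 11; this pair is one of those counted.

If a further pair of this class is in question, the gap at ωB97M-V/def2-TZVP is estimated as the gap at M06-2X/def2-TZVP, plus or minus 0.4 kcal/mol in eight cases of ten; a barrier by itself moves by 1.5 kcal/mol in the median, at least twice as far as a gap (0.2 kcal/mol); the 0.4 kcal/mol comes from the spread of the gaps' moves and says nothing of the error of either level.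

Worked on this pair: a move of 0.1 kcal/mol, within the allowance of 0.4 kcal/mol; and the order stands: the lower barrier is the 2-thienyl member's at M06-2X/def2-TZVP and at ωB97M-V/def2-TZVP.

How often such an estimate holds was counted on some computed cases of the class; for further cases it may hold less often.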